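Notes to self on the ring closure of `CC[N+:2](=[CH2:3])[O-:1]` with `C[C:9]([N+](=O)[O-])=[CH2:6]`, giving `CC[N:2]1[CH2:3][CH2:6][C@@:9](C)([N+](=O)[O-])[O:1]1`.

Start with what sits where. In the first partner, N2 carries an ethyl group and a formal positive charge; it is double-bonded to the methylene carbon C3 and single-bonded to O1, which holds the formal negative charge. C3 has only hydrogens on it. In the second partner, the alkene runs from the methylene carbon C6 to C9, and C9 carries both a methyl group and a nitro group. So one alkene end has hydrogens only and the other has two substituents.

Now the bookkeeping. Two bonds form: C3-C6 is a new bond between the two methylene carbons, and O1-C9 is a new bond between the oxide oxygen and the substituted alkene carbon. In the drawn structures C3-N2 drops to a single bond and C6-C9 drops to a single bond. The product is a ring of five members, with nitrogen and oxygen as neighbours, and C9 becomes a stereocentre that bears methyl, nitro, O1 and C6. The reacting atoms form a ring of five atoms at the transition state, and the approach studied is the exo one.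

Questions to carry along the path. How long are the two new bonds at the reactant end of the stretch in which the bonds change? Where does the transition state lie, and how high is it? Do the two new bonds close in step, or does one of them run in front? What do both look like at the product end?

Conventions, said once so I do not trip over them later: barriers are counted from the complex of the two partners; unless something else is named they are given in electronic energy, in the gas phase, at B3LYP-D3(BJ)/def2-SVP. Also, the bond orders are of Wiberg's kind, in the IAO basis and the charges are IAO charges.

At the reactant end, the things to look at are the two gaps between the partners. In the calculation, 2% into the stretch of the path in which the bonds change, the electronic energy at B3LYP-D3(BJ)/def2-SVP in the gas phase stands at 3.0 kcal/mol above the complex of the two partners; C3-C6 is 2.66 Å long (bond order 0.08), O1-C9 is 2.53 Å long (0.06).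

Next question: where is the top? On the computed path, the transition state lies at 39% of the stretch of the path in which the bonds change. Its height comes out as a barrier of 9.7 kcal/mol in electronic energy above the complex of the two partners at B3LYP-D3(BJ)/def2-SVP in the gas phase. A single-point energy on the same geometries gives a barrier of 13.8 kcal/mol in electronic energy above the complex of the two partners at ωB97M-V/def2-TZVP//B3LYP-D3(BJ)/def2-SVP in the gas phase.

Then the matter of sequence between the carbon-carbon and the carbon-oxygen bond. As for that, along the path O1-C9 lags behind C3-C6. To pin it down for each bond: C3-C6 reaches half of its change at 42% of the stretch of the path in which the bonds change, and O1-C9 reaches half of its change at 65% of that stretch.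

What remains is the product end, where the same two distances and the energy are worth checking again. There, 97% into the stretch of the path in which the bonds change, the electronic energy at B3LYP-D3(BJ)/def2-SVP in the gas phase stands at 21.7 kcal/mol below the complex of the two partners; C3-C6 is 1.55 Å long (bond order 0.98), O1-C9 is 1.50 Å long (0.91).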